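`C/[N:6]=[CH:2]/[C:7](C1CCC1)=[C:1](/C)[CH3:8]>>C[NH:6]/[CH:2]=[C:7](/C1CCC1)[C:1](C)=[CH2:8]`

`CC(=O)O[C:7](/[CH:2]=[N:6]/C)=[C:1](\C)[CH3:8]>>CC(=O)O/[C:7](=[CH:2]/[NH:6]C)[C:1](C)=[CH2:8]`

Each of the two reactions drawn here, read from left to right, is a [1,5] sigmatropic shift of hydrogen from a methyl group, cis to the imine carbon and facing the lone pair of nitrogen, to the nitrogen of a 1-azadiene, giving a dienamine.

Same in both: the five-atom chain N6, C2, C7, C1, C8. Each reactant, for the cyclobutyl member and the acetoxy member alike, is an imine with a methyl group on N6, and its imine carbon C2 is joined to C7. C7 is double-bonded to C1, and C1 carries two methyl groups, one of them being C8. In both reactions N6-H8 forms and C8-H8 breaks. In the same step C2-N6 drops to a single bond, C7-C2 rises to a double bond, C1-C7 drops to a single bond and C8-C1 rises to a double bond.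

The one changed group sits on C7, the middle atom of the chain. C7 lies two bonds from N6 and two from C8, and it is an end of neither N6-H8 nor C8-H8. The cyclobutyl member has its cyclobutyl group there, joined through one ring carbon. That group is a saturated ring of four carbons. The acetoxy member has its acetoxy group there, joined through the single-bonded ester oxygen. Each product is a dienamine: N6 is a secondary amine nitrogen bearing its methyl group and the former H8, C2 is double-bonded to C7, and C1 holds one methyl group and the methylene end C8. C7 still carries the group of its member.

Two barriers that lie 1.0 kcal/mol or less apart count as too close to call; the geometries come from B3LYP-D3(BJ)/def2-SVP for both kinds of energy, the harmonic frequencies from the same level; the numbers compared are barriers at B3LYP-D3(BJ)/def2-SVP in the gas phase; the two barriers have one kind of zero: the reactant at its lowest located minimum; a free energy here means 298.15 K and an ideal gas at 1 atm for every molecule.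

The cyclobutyl member comes to a barrier of 23.8 kcal/mol in electronic energy, the acetoxy member to one of 27.1 kcal/mol; the cyclobutyl member's is the lower by 3.3 kcal/mol.

For the cyclobutyl member the barrier in free energy is 22.3 kcal/mol, for the acetoxy member it is 24.9 kcal/mol: the cyclobutyl member has the lower one, by 2.6 kcal/mol.

The change from electronic energy to free energy moves the cyclobutyl member's barrier by -1.5 kcal/mol and the acetoxy member's by -2.2 kcal/mol; the acetoxy member's barrier less the cyclobutyl member's makes a gap of +3.3 kcal/mol before the change and of +2.6 kcal/mol after, a move of 0.7 kcal/mol.

Among 59 counted pairs that 47 reactions of the class form, a barrier's move has a median size of 1.9 kcal/mol, a gap's move one of 0.4 kcal/mol, and eight of ten gaps move by no more than 0.9 kcal/mol; where the gap is called in electronic energy, in 44 pairs, the order holds in free energy in 44, turns in none and is too close to call in none; the count holds this pair too.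

As for a further pair of this class, take the gap in electronic energy as the estimate of the gap in free energy, usually to within 0.9 kcal/mol; a single barrier is another matter: its median move, 1.9 kcal/mol, is at least twice the gap's, 0.4 kcal/mol; the 0.9 kcal/mol comes from the spread of the gaps' moves and holds nothing of the error of the harmonic treatment.

For this pair the gap's move is 0.7 kcal/mol: within the 0.9 kcal/mol of eight in ten; and the order stands: the lower barrier is the cyclobutyl member's in electronic energy and in free energy.

How often such an estimate holds was counted on some computed cases of the class; for further cases it may hold less often.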